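Start with the ring of `C[C:9]1=[C:3](Oc2ccccc2)[CH2:6][CH:5]=[CH:1][CH2:11]1`, the phenoxy compound. C6 carries H6 and C11 carries H11, and these are the two hydrogens that matter here. C3 is bonded to C6 and holds the phenoxy group through its oxygen. C9 is bonded to C3 and C11 and holds a methyl group. C3 and C9 share one ring double bond, and C1 and C5 share the other. The second compound, `C[C:9]1=[C:3](c2ccco2)[CH2:6][CH:5]=[CH:1][CH2:11]1`, is the same ring with a 2-furyl group on C3 in place of the phenoxy group. The one change therefore sits on an atom that keeps its bonds to the ring and loses no hydrogen, right next to C6, which does lose one.

As drawn, the reaction is `C[C:9]1=[C:3](Oc2ccccc2)[CH2:6][CH:5]=[CH:1][CH2:11]1>>C[c:9]1[c:3](Oc2ccccc2)[cH:6][cH:5][cH:1][cH:11]1.[H][H]`. The H6-H11 bond forms, while H6-C6 and C11-H11 break, and the ring ends up as a benzene ring carrying the methyl group and the group on C3.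

From the structures, one would expect the group on C3 to act through the C3-C9 double bond in the reactant and through the new ring system at the transition state. The forecaster reasoned that the lone pair of the phenoxy oxygen would steady the reactant more than the transition state. That should push the phenoxy barrier up. The 2-furyl ring was expected to help the transition state at least as much as the reactant. The forecaster pictured conjugation between the two rings building up during the step. The forecaster concluded that the 2-furyl member would have the lower barrier, and it guessed a figure for the gap.

Energies are given in electronic energy at ωB97M-V/def2-TZVP//B3LYP-D3(BJ)/def2-SVP in the gas phase, unless something else is named, and a barrier is counted from the reactant at its lowest located minimum. The blind forecast that the 2-furyl member would have the lower barrier holds: the barrier in electronic energy above the reactant at its lowest located minimum at ωB97M-V/def2-TZVP//B3LYP-D3(BJ)/def2-SVP in the gas phase for the 2-furyl member, 49.5 kcal/mol, is lower than that for the phenoxy member, 52.2 kcal/mol. As for the size of the gap, the blind forecast of 1.2 kcal/mol for the gap by which the 2-furyl member would lie below the other, both barriers taken in electronic energy above the reactant at its lowest located minimum at ωB97M-V/def2-TZVP//B3LYP-D3(BJ)/def2-SVP in the gas phase, came out 1.5 kcal/mol too small, which counts as a hit. In the calculation, the barrier in electronic energy above the reactant at its lowest located minimum at ωB97M-V/def2-TZVP//B3LYP-D3(BJ)/def2-SVP in the gas phase of the phenoxy member lies 2.7 kcal/mol above that of the 2-furyl member.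

Now to the transition states themselves. The group stands on C3, next to C6. Across the ring, C11 carries the other hydrogen. The bonds to ask about are H6-C6, then C11-H11. Going by the optimised geometry, H6-C6 at the transition state of the phenoxy member, 1.51 Å, and C11-H11, 1.50 Å, are about the same. Turning to the other compound, H6-C6 at the transition state of the 2-furyl member, 1.50 Å, and C11-H11, 1.51 Å, are about the same.

Lengths are one measure, and bond orders are the other. The bond orders are of Wiberg's kind, in the IAO basis, at B3LYP-D3(BJ)/def2-SVP. On that measure, at the transition state of the phenoxy member, H6-C6 and C11-H11 are about equally far along. C11-H11 and H6-C6 are about equally far along at the transition state of the 2-furyl member. Along the whole path, the transition state is central in both members.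

The bond still to ask about is H6-H11, the new one. Setting the two compounds side by side over all three bonds, the two members are about the same in the H6-H11 distance, the H6-C6 distance, the C11-H11 distance, the share of its change in bond order that H6-H11 has made, the share of its change in bond order that H6-C6 has made and the share of its change in bond order that C11-H11 has made, all at the transition state.

The products come next, and the reaction energy in electronic energy between the separate, relaxed molecules of the two sides at ωB97M-V/def2-TZVP//B3LYP-D3(BJ)/def2-SVP in the gas phase for the 2-furyl member, 1.5 kcal/mol, is lower than that for the phenoxy member, 3.2 kcal/mol. A final look goes back to the barriers, and the barrier in electronic energy above the reactant at its lowest located minimum at B3LYP-D3(BJ)/def2-SVP in the gas phase for the 2-furyl member, 45.9 kcal/mol, is lower than that for the phenoxy member, 48.3 kcal/mol.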